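Student: What happens to the bonds when this azimine meets this alkyne, and what barrier does the step have?

Tutor: Start with the groups on the reacting atoms, which can be read straight off the drawing: `CC[N-:5]/[N+:2](C)=[N:1]/C.FC(F)(F)[C:6]#[CH:9]>>CC[N:5]1[N:2](C)[N:1](C)[C:6](C(F)(F)F)=[CH:9]1`. As drawn, from left to right, this step is a 1,3-dipolar cycloaddition of an azimine to an alkyne. Take the azimine `CC[N-:5]/[N+:2](C)=[N:1]/C` on its own. It is a chain of three nitrogen atoms, N5, N2 and N1. The end atom N5 carries an ethyl group and a formal negative charge. The central atom N2 carries a methyl group and a formal positive charge. The other end atom, N1, carries a methyl group and is joined to N2 by a double bond, whereas N5 is joined to N2 by a single bond. Now the alkyne `[CH:9]#[C:6]C(F)(F)F`. Its two reacting carbon atoms, C6 and C9, share a triple bond. C6 carries the trifluoromethyl group, and C9 carries a hydrogen atom. Two bonds form. The new bond N1-C6 joins the methyl-bearing end of the chain to the carbon atom with the trifluoromethyl group. The new bond N5-C9 joins the ethyl-bearing end of the chain to the carbon atom with the hydrogen. Within the azimine part, N1-N2 drops to a single bond, and within the alkyne part, C6-C9 drops to a double bond. At the saddle point the reacting atoms form a ring of five atoms. The product `CCN1C=C(C(F)(F)F)N(C)N1C` has a new ring of three nitrogen atoms and two carbon atoms, and its three nitrogen atoms now bear no formal charge.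

On geometries from B3LYP-D3(BJ)/def2-SVP throughout: electronic energies in the gas phase, with barriers from the separated molecules. 14.0 kcal/mol at B3LYP-D3(BJ)/def2-SVP, 17.9 kcal/mol at B3LYP-D3(BJ)/def2-TZVP: this step's barrier moves by +3.9 kcal/mol between the two. The class's own record, 255 steps computed alike: a median move of +5.2 kcal/mol, eight of ten from +3.7 kcal/mol to +6.3 kcal/mol: this step lies inside that span. What to allow for on a next step of this class computed alike: 1.5 kcal/mol around the barrier at B3LYP-D3(BJ)/def2-SVP with the class's median added, as in eight of ten or more of these steps. This step's own sum, 19.2 kcal/mol, misses its barrier at B3LYP-D3(BJ)/def2-TZVP by 1.3 kcal/mol: within the allowance.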